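`O=S(=O)(c1ccccc1)[N:3]=[N+:8]=[N-:2].C/[CH:4]=[CH:6]\[N+](=O)[O-]`

Let us begin with the ring of five atoms in which the bonds change: N3, N8 and N2 come from the azide, C4 and C6 from the alkene. We write the reaction out with its labels: `O=S(=O)(c1ccccc1)[N:3]=[N+:8]=[N-:2].C/[CH:4]=[CH:6]\[N+](=O)[O-]>>C[C@@H:4]1[N:3](S(=O)(=O)c2ccccc2)[N:8]=[N:2][C@@H:6]1[N+](=O)[O-]`. As drawn, from left to right, this step is a 1,3-dipolar cycloaddition of an azide to an alkene.

Let us read the left side atom by atom. N3 carries the sulfonyl group, whose sulfur holds two oxygens and a phenyl ring. N3 is doubly bonded to N8, which bears the formal plus charge, and N8 is doubly bonded to N2, which bears the formal minus charge. In the other partner C4 carries a methyl group, C6 carries the nitro group, and the drawing puts those two groups on the same side of the C4-C6 double bond.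

Now the right side. C4 is bonded to N3, N3 to N8, N8 to N2, N2 to C6, and C6 back to C4, so a ring stands closed, with the sulfonyl group still on N3 and the methyl and nitro groups still on C4 and C6. Two new bonds form, N3-C4 and N2-C6. N3-N8 and C4-C6 each drop to a single bond. The formal charges on N8 and N2 are gone, and the nitro group keeps its own.

Before we walk along the path, we agree on our terms. By bond order is meant the Wiberg bond order in the IAO basis. Barriers are counted from the complex of the two partners; unless something else is named they are given in electronic energy, in the gas phase, at B3LYP-D3(BJ)/def2-SVP.

We keep our eyes on two atom pairs, N3 with C4 and N2 with C6. 23% into the stretch of the path in which the bonds change, the electronic energy at B3LYP-D3(BJ)/def2-SVP in the gas phase stands at 16.1 kcal/mol above the complex of the two partners; N3-C4 is 2.31 Å long (bond order 0.15), N2-C6 is 2.39 Å long (0.13).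

Where does the transition state lie? The transition state comes at 46% of the stretch of the path in which the bonds change.

How high does the path reach there? The calculation gives a barrier of 20.5 kcal/mol in electronic energy above the complex of the two partners at B3LYP-D3(BJ)/def2-SVP in the gas phase, and alongside it stands a barrier of 24.4 kcal/mol in electronic energy above the complex of the two partners at ωB97M-V/def2-TZVP//B3LYP-D3(BJ)/def2-SVP in the gas phase.

How far have the forming bonds come at that saddle point? The two forming bonds have made 37% of their change in bond order at the transition state, on average: by that measure (under 40% early, over 60% late) it is early; where it lies on the way, in per cent of the stretch, is another measure.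

Do N3-C4 and N2-C6 change together or one after the other? Along the path N3-C4 and N2-C6 change together. N3-C4 is half changed at 55% of the stretch of the path in which the bonds change, and N2-C6 is half changed at 56% of that stretch. Along the path the bonds change in one stage.

We return to our two atom pairs, N3 with C4 and N2 with C6. 74% into the stretch of the path in which the bonds change, the electronic energy at B3LYP-D3(BJ)/def2-SVP in the gas phase stands at 10.8 kcal/mol above the complex of the two partners; N3-C4 is 1.82 Å long (bond order 0.69), N2-C6 is 1.81 Å long (0.73).

The point at 74% of that stretch is not the path's end: its energy stands 26.3 kcal/mol above the minimum at the product end of the path. The step comes with a -15.5 kcal/mol reaction energy in electronic energy between the minima at the two ends of the path at B3LYP-D3(BJ)/def2-SVP in the gas phase.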